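`CC(=O)/[CH:5]=[N+:2](/C)[O-:1].O=[N+]([O-])[CH:3]=[CH2:7]>>CC(=O)[C@@H:5]1[N:2](C)[O:1][C@H:3]([N+](=O)[O-])[CH2:7]1`

`CC(=O)/[CH:5]=[N+:2](/C)[O-:1].N#CC[CH:3]=[CH2:7]>>CC(=O)[C@@H:5]1[N:2](C)[O:1][C@H:3](CC#N)[CH2:7]1`

The two reactions shown share their class: either one, taken from left to right as drawn, is a 1,3-dipolar cycloaddition of a nitrone to an alkene.

One group separates the two reactions: the substituent on C3 is a nitro group in the nitro member and a cyanomethyl group in the cyanomethyl member. On the left-hand side of each reaction stand two molecules: the nitrone, with its C5-N2 double bond, a positive formal charge on N2 and a negative one on O1, and an alkene whose double bond joins C3 to the methylene end C7. On the right-hand side of each stands one molecule, a ring of five atoms running O1, N2, C5, C7, C3. That ring has two bonds that the left-hand side lacks: C5-C7 forms, and O1-C3 forms. C5-N2 drops to a single bond, C7-C3 drops to a single bond, and the formal charges on N2 and O1 are gone. In the nitro member the nitrogen of the nitro group is bonded directly to C3, an atom whose bonds change, on both sides of the reaction. In the cyanomethyl member a methylene carbon is bonded to C3 on both sides, and the cyano group stands one atom away from C3.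

What is compared throughout is the electronic reaction energy at B3LYP-D3(BJ)/def2-SVP; a reaction energy is, for both members, the difference between the separate, relaxed molecules of the two sides, left-hand side subtracted from right-hand side; lower means further towards the negative; at 1.0 kcal/mol or less apart, two reaction energies are too close to call; reactants and products keep their gas-phase structures, and the solvent model is applied to these in a single-point calculation.

The nitro member has a reaction energy of -31.6 kcal/mol in the gas phase, the cyanomethyl member one of -30.8 kcal/mol: a difference of 0.8 kcal/mol, too close to call.

In a conductor-like polarizable continuum model of toluene the reaction energy of the nitro member is -29.9 kcal/mol and that of the cyanomethyl member -28.8 kcal/mol; the nitro member's reaction energy is the lower of the two, by 1.1 kcal/mol.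

The difference, the cyanomethyl member's reaction energy less the nitro member's, is itself a reaction energy: that of a formal exchange, the cyanomethyl member's reaction run forwards and the nitro member's run backwards.

The shifts from the gas phase to the conductor-like model of toluene are +1.7 kcal/mol (the nitro member) and +2.0 kcal/mol (the cyanomethyl member); that takes the difference from +0.8 kcal/mol to +1.1 kcal/mol: a change of 0.3 kcal/mol.

From 353 reactions of this class 286 pairs were formed and counted: signs aside, the median is 2.1 kcal/mol for a reaction energy's shift and 0.4 kcal/mol for a difference's change, and 0.7 kcal/mol bounds the change in eight pairs out of ten; a lower member is named in the gas phase in 195 pairs; in the conductor-like model of toluene that member stays lower in 176, gives way in none, and the call is too close in 19; this pair was itself counted.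

Given a further pair from this class, estimate the difference in the conductor-like model of toluene by the one in the gas phase; eight times out of ten the two lie within 0.7 kcal/mol; of the 195 ranked pairs the ranking survives in 176; single reaction energies are shifted at least twice as much, 2.1 kcal/mol against 0.4 kcal/mol in the median; the accuracy of the continuum model is not what these counts test.

This pair's own difference changes by 0.3 kcal/mol between the two settings, within the rule's 0.7 kcal/mol; no ranking can be given in the gas phase; in the conductor-like model of toluene the nitro member is the lower.

How often such an estimate holds was counted on some computed cases of the class; for further cases it may hold less often.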